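The bonds that have to go in `COC(=O)[C:7]1=[CH:3][C@H:6]2[O:2][C:4](=O)[C@@H:8]1[C:5](C)=[C:11]2C>>COC(=O)[c:7]1[cH:3][cH:6][c:11](C)[c:5](C)[cH:8]1.O=[C:4]=[O:2]` are C8-C4 and C6-O2; those to be made are multiple bonds between atoms already joined. As drawn, from left to right, this step is a retro-Diels-Alder loss of carbon dioxide from the bicyclic adduct of a 2-pyrone and an alkyne. The reactant has two bridgehead carbons, C6 and C8, each bearing one hydrogen, and three bridges join them. One is the lactone bridge: C6 carries O2, O2 is bonded to the carbonyl carbon C4, and C4 is bonded to C8. Another runs from C6 through C3 and C7 to C8, with C7-C3 drawn as a double bond; C3 bears a hydrogen and C7 bears the methyl ester group. The remaining bridge runs from C6 through C11 and C5 to C8, with C5-C11 drawn as a double bond, and C11 and C5 each bear a methyl group. The two carbon bridges make up a six-membered ring with two double bonds, and the lactone spans that ring between C6 and C8. With C8-C4 and C6-O2 broken, the lactone bridge leaves as carbon dioxide, in which O2-C4 rises to a double bond beside the carbonyl group on C4. The six-membered ring is now a benzene ring: the four single bonds C3-C6, C6-C11, C8-C7 and C8-C5 gain double-bond character, and the double bonds C7-C3 and C5-C11 become bonds of that ring. Electronic energies in the gas phase, barriers from the reactant at its lowest located minimum; both levels on geometries from B3LYP-D3(BJ)/def2-SVP. This step's barrier is 16.1 kcal/mol at B3LYP-D3(BJ)/def2-SVP and 14.4 kcal/mol at B3LYP-D3(BJ)/def2-TZVP: it moves by -1.7 kcal/mol. The class's own record, 357 steps computed alike: a median move of -1.6 kcal/mol, eight of ten from -2.0 kcal/mol to -1.3 kcal/mol: this step lies inside that span. Take the barrier at B3LYP-D3(BJ)/def2-SVP of a next step computed alike and add the median of its class; the barrier at B3LYP-D3(BJ)/def2-TZVP should lie within 0.4 kcal/mol of that: in the class itself that held for eight of ten or more of the steps. With nothing added this step's barrier at B3LYP-D3(BJ)/def2-SVP lies 1.7 kcal/mol from the one at B3LYP-D3(BJ)/def2-TZVP; the class's median brings it to 14.5 kcal/mol, which is 0.1 kcal/mol off: within the allowance. This step belongs to the 357 steps counted.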